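The bonds to make and break are set by the drawn step, `CO[B:9](OC)[CH2:6]/[CH:1]=[CH:7]/Cl.FC[CH:3]=[O:2]>>CO[B:9](OC)[O:2][C@H:3](CF)[C@@H:7](Cl)[CH:1]=[CH2:6]`: C7-C3 forms, B9-O2 forms, and C6-B9 breaks. C1-C6 rises to a double bond. C7-C1 drops to a single bond. O2-C3 drops to a single bond. As drawn, from left to right, this step is an allylboration of an aldehyde. I read the substituents next. B9 carries two methoxy groups and C6. C7 carries the chlorine. C3 carries the fluoromethyl group. So B9, O2, C3, C7, C1 and C6 are the atoms in play. At the transition state they form a ring of six atoms, and its shape is a boat. That settles the bonds.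

Now my questions. How high is this saddle point? How does that height change with the method applied to the same structures? Where does the step end?

One saddle point can carry several barrier numbers, all of them correct. Each number depends on what is counted and how. I pin down my convention before I quote anything. Unless something else is named, an energy here is an electronic energy at ωB97M-V/def2-TZVP on geometries from B3LYP-D3(BJ)/def2-SVP in the gas phase, and a barrier is counted from the separated molecules. For this saddle point the calculation finds a barrier in electronic energy above the separated molecules at ωB97M-V/def2-TZVP//B3LYP-D3(BJ)/def2-SVP in the gas phase that comes to 13.3 kcal/mol.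

I keep the structures and swap the method. Keeping the structures of the saddle point and of the minima on both sides as B3LYP-D3(BJ)/def2-SVP gave them, the barrier in electronic energy above the separated molecules in the gas phase is 5.3 kcal/mol at B3LYP-D3(BJ)/def2-SVP, 6.8 kcal/mol at B3LYP-D3(BJ)/6-31G(d), 9.8 kcal/mol at PBE0-D3(BJ)/def2-TZVP, 16.0 kcal/mol at ωB97X-D/6-311+G(d,p) and 13.3 kcal/mol at ωB97M-V/def2-TZVP.

I take the shifts one at a time, each against the method that made the geometry. In electronic energy in the gas phase, the change from B3LYP-D3(BJ)/def2-SVP to B3LYP-D3(BJ)/6-31G(d)//B3LYP-D3(BJ)/def2-SVP raises the barrier, counted from the separated molecules, by 1.5 kcal/mol. Then, in electronic energy in the gas phase, the change from B3LYP-D3(BJ)/def2-SVP to PBE0-D3(BJ)/def2-TZVP//B3LYP-D3(BJ)/def2-SVP raises the barrier, counted from the separated molecules, by 4.5 kcal/mol. And, in electronic energy in the gas phase, the change from B3LYP-D3(BJ)/def2-SVP to ωB97X-D/6-311+G(d,p)//B3LYP-D3(BJ)/def2-SVP raises the barrier, counted from the separated molecules, by 10.7 kcal/mol.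

Now the end of the path, the product `[CH2:6]=[CH:1][C@H:7](Cl)[C@@H:3](CF)[O:2][B:9](OC)OC`, with B9 on O2 and C7 on C3. The step comes out with a -36.3 kcal/mol reaction energy in electronic energy between the minima at the two ends of the path at ωB97M-V/def2-TZVP//B3LYP-D3(BJ)/def2-SVP in the gas phase. Beside it stands a -35.2 kcal/mol reaction energy in electronic energy between the minima at the two ends of the path at B3LYP-D3(BJ)/def2-SVP in the gas phase.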